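`C[CH:5]([CH3:9])[CH2:6]O[C:7](O)=[O:8]`

Four bonds have to change place in this step: C6-C7 forms, O8-H9 forms, C5-C6 breaks and C9-H9 breaks. The starting molecule is `C[CH:5]([CH3:9])[CH2:6]O[C:7](O)=[O:8]`, a carbonic acid monoester whose oxygen-bound methylene carbon C6 is attached to C5, and C5 in turn carries the methyl carbon C9 with the hydrogen H9. The carbonyl carbon C7 and its doubly bonded oxygen O8 stand at the other side of the ester oxygen. When H9 passes from C9 to O8 and C5 lets go of C6, the fragment of C5 and C9 leaves as the alkene `C[CH:5]=[CH2:9]`, in which C5-C9 rises to a double bond. C6 stays bound to the ester oxygen and takes C7 as a new partner, so a ring of three atoms closes in the second product, `O[C:7]1([OH:8])O[CH2:6]1`, where C7-O8 drops to a single bond and O8 carries the former H9 as a hydroxyl group. At the saddle point the reacting atoms H9, C9, C5, C6, C7 and O8 form a ring of six atoms.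

The saddle point and the minima on both sides of it were optimised at B3LYP-D3(BJ)/def2-SVP in the gas phase; the two other levels are single points on those geometries. How high is the barrier of such a reorganisation, and how much does the number move when the level is changed? For the energies, what follows is electronic energy at B3LYP-D3(BJ)/def2-SVP in the gas phase wherever nothing else is named, with each barrier counted from the minimum at the reactant end of the path.

The shifts come before the barriers themselves, one level after the other. For this saddle point the calculation gives that going from B3LYP-D3(BJ)/def2-SVP to M06-2X/def2-TZVP//B3LYP-D3(BJ)/def2-SVP, in electronic energy in the gas phase, raises the barrier, counted from the minimum at the reactant end of the path, by 2.5 kcal/mol. For the third level it gives that going from B3LYP-D3(BJ)/def2-SVP to ωB97M-V/def2-TZVP//B3LYP-D3(BJ)/def2-SVP, in electronic energy in the gas phase, raises the barrier, counted from the minimum at the reactant end of the path, by 4.0 kcal/mol.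

The barriers stand in the same order of levels: as the calculation has it, on the geometries optimised at B3LYP-D3(BJ)/def2-SVP, the saddle point's and those of the minima on both sides, the barrier in electronic energy above the minimum at the reactant end of the path in the gas phase comes to 104.1 kcal/mol at B3LYP-D3(BJ)/def2-SVP, 106.6 kcal/mol at M06-2X/def2-TZVP and 108.1 kcal/mol at ωB97M-V/def2-TZVP.

What does the step cost between its two ends? At the geometry's own level the calculation gives a reaction energy in electronic energy between the minima at the two ends of the path at B3LYP-D3(BJ)/def2-SVP in the gas phase that comes to 64.5 kcal/mol. The next level gives a reaction energy in electronic energy between the minima at the two ends of the path at M06-2X/def2-TZVP//B3LYP-D3(BJ)/def2-SVP in the gas phase that comes to 59.7 kcal/mol. The third level gives a reaction energy in electronic energy between the minima at the two ends of the path at ωB97M-V/def2-TZVP//B3LYP-D3(BJ)/def2-SVP in the gas phase that comes to 61.2 kcal/mol.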